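A: Take the groups on and next to the reacting atoms in `C[BH-:6](C)[N+:7](C1OCCO1)=[C:1](C)C>>C[B:6](C)[N:7](C1OCCO1)[CH:1](C)C`. On the left, B6 carries two methyl groups and H6, and its fourth neighbour is N7. C1 carries two methyl groups and is drawn double to N7. N7 has a third neighbour as well, a five-membered ring of three carbons and two oxygens, attached through the ring carbon that lies between the two oxygens. That ring carbon also carries one hydrogen, and the two remaining ring carbons are methylene groups.

B: Formal charges, please.

A: Minus on B6, plus on N7. Both are gone on the right.

B: Now the bonds, as drawn.

A: H6-C1 forms and B6-H6 breaks. C1-N7 drops to a single bond. B6-N7 is drawn single on both sides. On the right, C1 has four neighbours, the former H6, N7 and the two methyl carbons, and B6 has three, N7 and its two methyl carbons. N7 has three neighbours on both sides: B6, C1 and the ring carbon. B6 and C1 are both bonded to N7, so H6 passes between two neighbours of the same nitrogen. The ring and the methyl groups are drawn alike on both sides.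

B: Name the step.

A: The step drawn here, read from left to right, is a hydride shift from boron to carbon in the Lewis adduct of a borane and an imine. The step starts from the Lewis adduct of the borane and the imine, and the B-N bond stays; the saddle point and the path are computed here for that adduct alone, in the gas phase.

B: Terms for the numbers, then.

A: Throughout, unless something else is named, barriers are counted from the minimum at the reactant end of the path and given in electronic energy, in the gas phase, at B3LYP-D3(BJ)/def2-SVP. Alongside that, bond orders are Wiberg bond orders in the IAO basis.

B: Follow H6 from the reactant end. Watch H6-C1 and B6-H6.

A: 2% into the stretch of the path in which the bonds change, the electronic energy at B3LYP-D3(BJ)/def2-SVP in the gas phase stands at 16.2 kcal/mol above the minimum at the reactant end of the path; H6-C1 is 2.14 Å long (bond order 0.04), B6-H6 is 1.24 Å long (0.87).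

B: Where does the transition state lie?

A: The transition state is reached at 19% of the stretch of the path in which the bonds change.

B: How high does it stand?

A: The climb comes out as a barrier of 16.8 kcal/mol in electronic energy above the minimum at the reactant end of the path at B3LYP-D3(BJ)/def2-SVP in the gas phase. Beside it stands a barrier of 16.3 kcal/mol in electronic energy above the minimum at the reactant end of the path at ωB97M-V/def2-TZVP//B3LYP-D3(BJ)/def2-SVP in the gas phase.

B: How far have the two bonds gone in bond order at that saddle point?

A: The two forming and breaking bonds have made 14% of their change in bond order at the transition state, on average: by that measure (under 40% early, over 60% late) it is early; where it lies on the way, in per cent of the stretch, is another measure. The path has a single stage.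

B: Go on along the path. Watch H6-C1 and B6-H6 once more.

A: 98% into the stretch of the path in which the bonds change, the electronic energy at B3LYP-D3(BJ)/def2-SVP in the gas phase stands at 11.9 kcal/mol below the minimum at the reactant end of the path; H6-C1 is 1.12 Å long (bond order 0.87), B6-H6 is 2.00 Å long (0.04). The point at 98% of that stretch is not the path's end: its energy stands 22.0 kcal/mol above the minimum at the product end of the path. The step carries a -33.9 kcal/mol reaction energy in electronic energy between the minima at the two ends of the path at B3LYP-D3(BJ)/def2-SVP in the gas phase.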